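`CC(C)(C)O[C:6](/[CH:1]=[N:5]/C)=[N+:3]=[N-:4]`

A: C6 carries a tert-butoxy group and the diazo group, with N3 bonded to it and N4 at the end. C1, the imine carbon, stands next to C6, and its imine nitrogen N5 bears a methyl group.

B: Write the step out.

A: As drawn, it runs `CC(C)(C)O[C:6](/[CH:1]=[N:5]/C)=[N+:3]=[N-:4]>>CC(C)(C)O[c:6]1[cH:1][n:5](C)[n:4][n:3]1`. As drawn, from left to right, this step is a ring closure of an alpha-diazoimine to a 1,2,3-triazole.

B: What happens to the bonds?

A: N5-N4 forms. The drawn product has a five-membered ring.

B: What did a forecaster make of this from the structures alone?

A: The forecaster pictured N5 attacking the terminal nitrogen N4 directly. It reasoned that the main cost would be bending at the diazo unit and rotation about C1-C6. It judged that the closure should be intrinsically easy.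

B: And the energy of the whole step?

A: The forecaster argued that gaining the triazole ring should be the decisive factor. It expected relief from the high-energy diazo unit to add to that. It thought the tert-butoxy group should stabilise both ends and roughly cancel.

B: How high is the saddle point?

A: Unless something else is named, an energy here is an electronic energy at ωB97M-V/def2-TZVP on geometries from B3LYP-D3(BJ)/def2-SVP in the gas phase, and a barrier is counted from the reactant at its lowest located minimum. The closure needs a barrier in electronic energy above the reactant at its lowest located minimum at ωB97M-V/def2-TZVP//B3LYP-D3(BJ)/def2-SVP in the gas phase that comes to 8.1 kcal/mol. The blind forecast of 15.0 kcal/mol for the barrier in electronic energy above the reactant at its lowest located minimum at ωB97M-V/def2-TZVP//B3LYP-D3(BJ)/def2-SVP in the gas phase came out 6.9 kcal/mol too high.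

B: What does zero-point energy do to that?

A: With it, the calculation arrives at a barrier in electronic energy with zero-point energy above the reactant at its lowest located minimum at ωB97M-V/def2-TZVP//B3LYP-D3(BJ)/def2-SVP in the gas phase that comes to 7.8 kcal/mol.

B: And enthalpy?

A: The enthalpy of activation is the enthalpy of the saddle point minus that of the reactant, each built from electronic energy, zero-point energy, thermal energy and the pressure-volume term. For this closure, the quantity is a barrier in enthalpy above the reactant at its lowest located minimum at ωB97M-V/def2-TZVP//B3LYP-D3(BJ)/def2-SVP in the gas phase that comes to 7.3 kcal/mol. Going from electronic energy to enthalpy at B3LYP-D3(BJ)/def2-SVP in the gas phase moves the barrier, counted from the reactant at its lowest located minimum, by 0.8 kcal/mol, which counts as about the same.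

B: Free energy?

A: The harmonic treatment yields a barrier in free energy (harmonic, 1 atm) above the reactant at its lowest located minimum at ωB97M-V/def2-TZVP//B3LYP-D3(BJ)/def2-SVP in the gas phase that comes to 8.4 kcal/mol. Going from electronic energy to free energy (harmonic, 1 atm) at B3LYP-D3(BJ)/def2-SVP in the gas phase moves the barrier, counted from the reactant at its lowest located minimum, by 0.3 kcal/mol, which counts as about the same.

B: And the low modes?

A: Treated after Grimme, they give a barrier in free energy (low modes after Grimme, 1 atm) above the reactant at its lowest located minimum at ωB97M-V/def2-TZVP//B3LYP-D3(BJ)/def2-SVP in the gas phase that comes to 8.4 kcal/mol.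

B: The standard state?

A: Harmonic modes there give a barrier in free energy (harmonic, 1 M) above the reactant at its lowest located minimum at ωB97M-V/def2-TZVP//B3LYP-D3(BJ)/def2-SVP in the gas phase that comes to 8.4 kcal/mol. The Grimme treatment there gives a barrier in free energy (low modes after Grimme, 1 M) above the reactant at its lowest located minimum at ωB97M-V/def2-TZVP//B3LYP-D3(BJ)/def2-SVP in the gas phase that comes to 8.4 kcal/mol.

B: Where does the step lead?

A: The closure has a reaction energy in electronic energy between the minima at the two ends of the path at ωB97M-V/def2-TZVP//B3LYP-D3(BJ)/def2-SVP in the gas phase that comes to -33.6 kcal/mol. It also has a reaction energy in electronic energy between the separate, relaxed molecules of the two sides at ωB97M-V/def2-TZVP//B3LYP-D3(BJ)/def2-SVP in the gas phase that comes to -33.6 kcal/mol. The step shows a reaction energy in electronic energy between the minima at the two ends of the path at B3LYP-D3(BJ)/def2-SVP in the gas phase that comes to -30.2 kcal/mol. The blind forecast of -30.0 kcal/mol for the reaction energy in electronic energy between the separate, relaxed molecules of the two sides at ωB97M-V/def2-TZVP//B3LYP-D3(BJ)/def2-SVP in the gas phase came out 3.6 kcal/mol too high.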